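Student: If I quote a barrier for the addition of `O` to `[H]/N=C\C=N\[H]`, how does the number depend on the level I name with it?

Tutor: Let us begin with what the drawn structures tell us. The whole step is `[H]/[N:8]=[CH:3]\[CH:2]=[N:9]\[H].[OH2:6]>>[NH2:9]/[CH:2]=[CH:3]\[NH:8][OH:6]`. In `[H]/[N:8]=[CH:3]\[CH:2]=[N:9]\[H]` two imine groups stand next to each other. N8 is doubly bonded to C3, N9 is doubly bonded to C2, and a single bond joins C3 to C2. Each nitrogen carries one hydrogen, and so does each carbon. The other molecule brings O6 with its hydrogen H6.

Now look at `[NH2:9]/[CH:2]=[CH:3]\[NH:8][OH:6]`. The former H6 sits on N9 and O6 sits on N8. Two bonds form, N9-H6 and N8-O6, and one bond breaks, O6-H6. In the chain, N8-C3 drops to a single bond, C3-C2 rises to a double bond, and N9-C2 drops to a single bond. The water molecule therefore adds across the two nitrogen ends of the chain. At the saddle point the reacting atoms N8, C3, C2, N9, H6 and O6 form a ring of six atoms.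

The saddle point and the minima on both sides of it were optimised at B3LYP-D3(BJ)/def2-SVP in the gas phase, and every other level is a single point on those structures. What barrier does each level give for this step? How far does each stand from the geometry's own level?

Before any energy, the convention: what follows is electronic energy at B3LYP-D3(BJ)/def2-SVP in the gas phase wherever nothing else is named, with each barrier counted from the separated molecules.

For the barriers, the barrier in electronic energy above the separated molecules in the gas phase, always with the saddle point and the minima on both sides as optimised at B3LYP-D3(BJ)/def2-SVP, comes to 34.7 kcal/mol at B3LYP-D3(BJ)/def2-SVP, 37.4 kcal/mol at B3LYP/def2-SVP, 47.6 kcal/mol at M06-2X/def2-TZVP and 46.0 kcal/mol at ωB97M-V/def2-TZVP.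

The first two of these levels are set apart by the dispersion term alone: at B3LYP-D3(BJ)/def2-SVP, in electronic energy, the D3(BJ) dispersion term lowers the barrier, counted from the separated molecules, by 2.7 kcal/mol.

Next come the shifts against the geometry's own level, in the same order of levels. In electronic energy in the gas phase, the change from B3LYP-D3(BJ)/def2-SVP to M06-2X/def2-TZVP//B3LYP-D3(BJ)/def2-SVP raises the barrier, counted from the separated molecules, by 12.9 kcal/mol.

For the remaining level, in electronic energy in the gas phase, the change from B3LYP-D3(BJ)/def2-SVP to ωB97M-V/def2-TZVP//B3LYP-D3(BJ)/def2-SVP raises the barrier, counted from the separated molecules, by 11.3 kcal/mol.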